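`CN(C)C(=O)[C@H:7]1[CH2:3][C:5](=O)[CH2:1]1`

The dimethylamide group stands on C7 of `CN(C)C(=O)[C@H:7]1[CH2:3][C:5](=O)[CH2:1]1`: its carbonyl carbon is bonded directly to C7, and C7 carries one hydrogen as well. The two ring neighbours of C7 are C1 and C3, each a methylene carbon with two hydrogens and no other substituent. Both methylene carbons are also bonded to C5, the ketone carbon, whose oxygen lies outside the ring. Four carbon atoms make up the ring of this ketone, and the amide nitrogen with its two methyl groups lies outside it. Across the ring, C5 stands opposite C7, and C1 stands opposite C3. C7 is not a stereocentre; the drawn reactant has a stereo mark there only because the labels tell C1 from C3.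

In the step as drawn, the ring comes apart into two molecules. Two opposite ring bonds, C3-C7 and C1-C5, break, while C3-C5 rises to a double bond and C7-C1 rises to a double bond, all in the same step. C5 and C3 leave as ketene, `[CH2:3]=[C:5]=O`, in which C5 keeps its oxygen and C3 keeps its two hydrogens. C7 and C1 become the two alkene carbons of `[CH2:1]=[CH:7]C(=O)N(C)C`. In that product, C1 is the methylene end of the alkene, and C7 is the inner alkene carbon, which still holds its hydrogen and the dimethylamide group. The amide carbonyl, the nitrogen and the two methyl groups have the same connections in the reactant and in this product. The whole substituent therefore ends up in the alkene product, and the ketene carries only atoms of the former ring, together with their hydrogens and oxygen.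

A card of this reaction's class is counted over 32 reactions that we have computed ourselves, each with a path that joins its two ends; each is, as drawn, a [2+2] cycloreversion of a cyclobutanone to a ketene and an alkene; all of them start from a 2-substituted cyclobutanone or a 3-substituted cyclobutanone. A barrier counts from the minimum at the reactant end of the path; all energies are electronic, at ωB97M-V/def2-TZVP//B3LYP-D3(BJ)/def2-SVP in the gas phase. The card's barriers have a median of 55.2 kcal/mol; eight of ten lie between 49.3 kcal/mol and 58.6 kcal/mol. As an estimate for a member left out, the median of the others has a mean absolute error of 3.6 kcal/mol; for 41% of the members it lies within two kcal/mol. For this reaction the estimate, the median of the other members, is 55.1 kcal/mol. Its calculated barrier is 55.9 kcal/mol. This barrier lies inside the span in which eight of ten of the card's barriers lie. The estimate came out 0.8 kcal/mol too low, a miss smaller than the card's mean error of 3.6 kcal/mol. At the saddle point, for C3-C7 eight of ten of the card's reactions have 2.46 Å to 2.65 Å, the card estimates 2.58 Å, and the calculation gives 2.57 Å; for C1-C5 eight of ten of the card's reactions have 1.68 Å to 1.81 Å, the card estimates 1.73 Å, and the calculation gives 1.74 Å. As judged by how far its bonds have changed, the saddle point is central.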